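In `[N-:7]=[N+:5]=[O:1].COC(=O)[C:8]#[C:6]C(C)(C)C>>COC(=O)[c:8]1[o:1][n:5][n:7][c:6]1C(C)(C)C`, each alkyne carbon bears one group: C8 carries a methyl ester group, joined through its carbonyl carbon, and C6 carries a tert-butyl group. As drawn, from left to right, this step is a 1,3-dipolar cycloaddition of nitrous oxide to an alkyne. The nitrous oxide is drawn as an open chain of three atoms, N7, N5 and O1, with a double bond from N7 to N5 and another from N5 to O1, a negative formal charge on N7 and a positive formal charge on N5. In the alkyne, a triple bond joins C8 and C6, and neither of these carbons carries a hydrogen. The product is one neutral molecule built on a five-membered ring of two carbons, two nitrogens and one oxygen. Its ring runs O1, N5, N7, C6, C8 and closes back on O1. Two new bonds stand on the product side: O1-C8 forms at the carbon bearing the ester group, and N7-C6 forms at the carbon bearing the tert-butyl group. No link between two atoms is gone. O1-N5 drops to a single bond, and C8-C6, a triple bond in the alkyne, is a ring bond in the product.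
The comparison is of electronic energies in the gas phase; a reaction energy is the difference between the separate, relaxed molecules of the two sides; both levels are run on one set of geometries, from B3LYP-D3(BJ)/def2-SVP. This step's reaction energy is -41.3 kcal/mol at M06-2X/def2-TZVP and -44.6 kcal/mol at ωB97M-V/def2-TZVP; that is a shift of -3.3 kcal/mol. Within the class, over 56 counted steps, the median shift is -3.4 kcal/mol, with eight of ten between -3.9 kcal/mol and -3.1 kcal/mol; this step, one of those counted, lies inside that span. For a further step in this class, take 3.4 kcal/mol off the value at M06-2X/def2-TZVP, and the result estimates that step's reaction energy at ωB97M-V/def2-TZVP; 0.5 kcal/mol is the margin, that span's farthest reach from its median; it is the shift's spread that the margin measures: how near either level comes to the true value is another matter. Worked on this step, -41.3 kcal/mol less 3.4 kcal/mol makes -44.7 kcal/mol; at ωB97M-V/def2-TZVP the calculation gives -44.6 kcal/mol, a gap of 0.1 kcal/mol, inside the margin.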